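I start with what is drawn. The hydrogen member is `C/[CH:6]=[C:5](/O)[N:8]=[CH2:3]>>C[C@H:6]1[CH2:3][N:8]=[C:5]1O`. The amino member is `C/[C:6](N)=[C:5](/O)[N:8]=[CH2:3]>>C[C@:6]1(N)[CH2:3][N:8]=[C:5]1O`. The skeleton is a chain of four reacting atoms: C6, C5, N8, C3. C5 carries a hydroxyl group in both members. C3 is a methylene end. C6 carries a methyl group in both members. The one thing that differs is the other group on C6: a hydrogen atom in one, an amino group in the other.

Where does that group sit relative to the change? It sits directly on C6. C6 is one end of C6-C3, the bond that forms. This bond joins the two ends of the chain, so a ring closes. The product ring as drawn has four atoms, with the carbon-nitrogen double bond now between C5 and N8. C5-C6 drops to a single bond. C5-N8 rises to a double bond. C3-N8 drops to a single bond.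

My questions are these. What does the amino group on C6 do to the barrier? How far has C6-C3 come at each saddle point? Where does each ring closure end in energy?

I take the barrier as my opening question, and I need a convention for it: barriers are counted from the minimum at the reactant end of the path; unless something else is named they are given in electronic energy, in the gas phase, at ωB97M-V/def2-TZVP//B3LYP-D3(BJ)/def2-SVP. For the pair, the calculation finds that going from the hydrogen member to the amino member lowers the barrier in electronic energy above the minimum at the reactant end of the path at ωB97M-V/def2-TZVP//B3LYP-D3(BJ)/def2-SVP in the gas phase by 7.5 kcal/mol, from 36.6 kcal/mol to 29.1 kcal/mol.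

Now the two saddle points. In each, the reacting atoms form a ring of four atoms. On its place along the path, the transition state is central in both members.

The varied group stands on C6. The bond I ask about is C6-C3. A word on the measure is needed here: the bond orders are of Wiberg's kind, in the IAO basis, at B3LYP-D3(BJ)/def2-SVP. Set side by side, the share of its change in bond order that C6-C3 has made at the transition state of the amino member, 43%, is smaller than that at the transition state of the hydrogen member, 52%.

Next I ask where each step ends. For the two products, the reaction energy in electronic energy between the minima at the two ends of the path at ωB97M-V/def2-TZVP//B3LYP-D3(BJ)/def2-SVP in the gas phase for the hydrogen member, -8.9 kcal/mol, is lower than that for the amino member, -6.9 kcal/mol.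

One check remains: the barriers at the level of the geometries themselves. The hydrogen member has a 36.9 kcal/mol barrier in electronic energy above the minimum at the reactant end of the path at B3LYP-D3(BJ)/def2-SVP in the gas phase for the hydrogen member. The amino member has a 30.7 kcal/mol barrier in electronic energy above the minimum at the reactant end of the path at B3LYP-D3(BJ)/def2-SVP in the gas phase for the amino member.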